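Take a look at the step as drawn, class: `C[CH2:8][OH:1].FC(F)[C:4](c1ccco1)=[O:5]>>C[CH:8]=[O:1].FC(F)[C@H:4](c1ccco1)[OH:5]`. As drawn, from left to right, this step is an uncatalysed transfer of two hydrogens from an alcohol to a carbonyl group. What sits at the reacting atoms? On the left you have ethanol: C8 carries a methyl group, H8 and O1, and O1 carries H1. Its partner is a ketone, with C4 as the carbonyl carbon, double-bonded to O5. C4 bears a difluoromethyl group on one side and a furan ring on the other, attached through the ring carbon next to the ring oxygen. Which bonds change? H8 passes from C8 to C4: H8-C8 breaks and H8-C4 forms. H1 passes from O1 to O5: O1-H1 breaks and H1-O5 forms. And the carbon-oxygen bonds? C8-O1 rises to a double bond, which gives acetaldehyde, and C4-O5 drops to a single bond, which gives an alcohol. Look at C4 on the right: it has four different groups, and the drawing gives it one definite configuration. One level serves throughout, B3LYP-D3(BJ)/def2-SVP, and the energies are electronic; a solvent model enters by single points alone, on the geometries optimised in the gas phase; each barrier stands above the separated molecules. The barrier of this step is 19.9 kcal/mol in the gas phase, 22.4 kcal/mol in a conductor-like polarizable continuum model of acetonitrile; that makes a shift of +2.5 kcal/mol. With 249 steps of this class counted, the barrier shifts by a median of +2.4 kcal/mol, in eight of ten steps by +1.7 kcal/mol to +3.0 kcal/mol; this step is one of the counted; it lies within that span. If a further step of this class is in question, add 2.4 kcal/mol to its barrier in the gas phase to estimate the one in the conductor-like model of acetonitrile, the margin being 0.7 kcal/mol, the span's greatest distance from the median; the margin tells how well the one medium's barrier can stand in for the other's, nothing on the continuum model's accuracy. On the present step 19.9 kcal/mol plus 2.4 kcal/mol comes out at 22.3 kcal/mol, beside 22.4 kcal/mol computed in the conductor-like model of acetonitrile; the gap, 0.1 kcal/mol, lies inside the margin; the barrier in the gas phase, left as it is, lies 2.5 kcal/mol from the value computed in the conductor-like model of acetonitrile. B3LYP-D3(BJ)/def2-SVP puts this step's gas-phase barrier too low: on the same geometries ωB97M-V/def2-TZVP gives 28.5 kcal/mol.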